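Start at the reactant end of the path, with the reaction as drawn: `C[C:7]#[N+:5][CH2-:8].C[C:9]#[C:6]c1ccc(F)cc1>>C[C:7]1=[N:5][CH2:8][C:9](C)=[C:6]1c1ccc(F)cc1`. On the left stand two separate molecules. In the molecule with the nitrogen, C7 bears a methyl group and is bonded to N5, which carries the formal positive charge. N5 is bonded in turn to C8, a methylene end with the formal negative charge. In the alkyne, C6 and C9 are the two carbons of the triple bond: C9 bears a methyl group, and C6 bears a phenyl ring carrying fluorine.

As drawn, from left to right, this step is a 1,3-dipolar cycloaddition of a nitrile ylide to an alkyne.

I read a drawing like this by tracking the atoms. C7 and C8 are the two ends of the nitrogen-containing molecule, with N5 between them. C6 and C9 are the two ends of the triple bond. Two bonds form, C7-C6 and C8-C9, each a new bond between the partners. The product as drawn holds a ring of five atoms. In that ring, C6-C9 is a double bond where the alkyne has a triple bond, and C7-N5 likewise drops from a triple to a double bond. C7 and C9 keep their methyl groups, and C6 keeps the phenyl ring. The formal charges on N5 and C8 are gone from the drawing.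

What I want from the calculation is a height for this step and a place for its top on the path. For the numbers, energies are given in electronic energy at B3LYP-D3(BJ)/def2-SVP in the gas phase, unless something else is named, and a barrier is counted from the complex of the two partners. Likewise, by bond order is meant the Wiberg bond order in the IAO basis, by charge the IAO charge.

Watch C7-C6 and C8-C9: 24% into the stretch of the path in which the bonds change, the electronic energy at B3LYP-D3(BJ)/def2-SVP in the gas phase stands at 13.0 kcal/mol above the complex of the two partners; C7-C6 is 2.50 Å long (bond order 0.14), C8-C9 is 2.53 Å long (0.18). The path has a single stage.

Where does the transition state lie? The transition state comes at 28% of the stretch of the path in which the bonds change.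

And how much of the new bonding is there at that place? The two forming bonds have made 18% of their change in bond order at the transition state, on average: by that measure (under 40% early, over 60% late) it is early; where it lies on the way, in per cent of the stretch, is another measure.

How high is the top? The calculation finds a barrier of 13.0 kcal/mol in electronic energy above the complex of the two partners at B3LYP-D3(BJ)/def2-SVP in the gas phase. Right beside it stands a barrier of 14.3 kcal/mol in electronic energy above the complex of the two partners at ωB97M-V/def2-TZVP//B3LYP-D3(BJ)/def2-SVP in the gas phase.

Next come the atoms of the new ring, C6, C7, C8 and C9.

How long are C7-C6 and C8-C9 further on? 75% into the stretch of the path in which the bonds change, the electronic energy at B3LYP-D3(BJ)/def2-SVP in the gas phase stands at 27.5 kcal/mol below the complex of the two partners; C7-C6 is 1.96 Å long (bond order 0.73), C8-C9 is 1.80 Å long (0.85). At 75% of that stretch the path is not yet at its end: the energy there lies 56.1 kcal/mol above the minimum at the product end of the path. The step as a whole has a reaction energy in electronic energy between the minima at the two ends of the path at B3LYP-D3(BJ)/def2-SVP in the gas phase that comes to -83.6 kcal/mol.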